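Start with what the forecaster had: the drawn structures, the bonds that change, the level, the medium and the question asked. It saw no number of the calculation: no energy, no length, no charge. The step as drawn is `CC[N+:9](=[CH2:7])[O-:4].CCC/[CH:6]=[CH:1]/C>>CCC[C@H:6]1[CH2:7][N:9](CC)[O:4][C@@H:1]1C`. As drawn, from left to right, this step is a 1,3-dipolar cycloaddition of a nitrone to an alkene. Partner A is `[CH2:7]=[N+:9]([O-:4])CC`, which bears O4, C7 and N9, and partner B is `C/[CH:1]=[CH:6]/CCC`, which bears C1 and C6.

Reading the drawing first. In partner A, the methylene end C7 is doubly bonded to N9, and N9 carries an ethyl group and O4, with the formal plus on N9 and the formal minus on O4. In partner B, C6 and C1 share the double bond, C1 carries a methyl group and C6 carries a propyl group. On the product side, C7-C6 forms and O4-C1 forms, so two bonds form and a ring of five atoms closes through C1, C6, C7, N9 and O4. C7-N9 drops to a single bond, and C6-C1 drops to a single bond. The ring keeps the propyl group on C6, the methyl group on C1 and the ethyl group on N9.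

Now the reasoning made from those drawings alone. The forecaster reasoned that a pairing without activating groups should give two forming bonds of similar, long length. It argued, mistakenly, that the carbon end of the dipole would be the better nucleophilic partner toward a neutral alkene; in a nitrone the nucleophilic end is the oxygen. It also expected the negatively charged oxygen to bond more reluctantly to the methyl-bearing C1. The forecaster concluded that C7-C6 should be a little shorter than O4-C1. For the barrier, the forecaster thought that alkyl groups on both alkene carbons would raise it. It reasoned that the free-energy cost of bringing two partners into one transition state would add to that. The forecaster concluded that long bonds, with a geometry on the way to ring closure, would place the transition state centrally along the path.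

Geometry of the saddle point next. The optimised structure has C7-C6 at 2.14 Å at the transition state; the forecast of 2.18 Å for C7-C6 proved 0.04 Å too long, which counts as a hit. Turning to the carbon-oxygen side, the saddle point has O4-C1 at 2.16 Å. The forecast of 2.24 Å for O4-C1 proved 0.08 Å too long, which counts as a hit. For scale, next come C7-C6 at 1.55 Å at the product end of the path and O4-C1 at 1.44 Å.

Lengths alone leave open how far the electrons have moved, so bond orders are the next thing to write down. By bond order is meant the Wiberg bond order in the IAO basis, by charge the IAO charge, at B3LYP-D3(BJ)/def2-SVP. The new bonds stand with a C7-C6 bond order of 0.41 at the transition state and an O4-C1 bond order of 0.32. Of the bonds already present in the partners, the saddle point has a C7-N9 bond order of 1.36, a C6-C1 bond order of 1.49 and an N9-O4 bond order of 1.21. C7-C6 has made 42% of its change in bond order, and O4-C1 has made 34% of its change in bond order. On average the two forming bonds stand at 38% of their change in bond order. For the look of the transition state as a whole, the blind forecast that the transition state would be central does not hold: the saddle point is early. Along the path the bonds change in one stage.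

How much charge moves between the two molecules at that point? Partner A has taken up 0.04 e of charge at the transition state, and partner B has given up 0.04 e of charge at the transition state. On the alkene carbons, C6 shows a charge of -0.15 e on C6 at the reactant end of the path and a charge of -0.17 e on C6 at the transition state. Its neighbour C1 shows a charge of -0.12 e on C1 at the reactant end of the path and a charge of -0.07 e on C1 at the transition state.

Energies come in from here. Unless something else is named, barriers are counted from the complex of the two partners and given in free energy (low modes after Grimme, 1 M), in the gas phase, at PBE0-D3(BJ)/def2-TZVP//B3LYP-D3(BJ)/def2-SVP. Which pair of frontier orbitals stands nearer? Partner A has the HOMO of partner A at -6.1 eV at B3LYP-D3(BJ)/def2-SVP and the LUMO of partner A at -0.7 eV at B3LYP-D3(BJ)/def2-SVP. Partner B has the HOMO of partner B at -6.6 eV at B3LYP-D3(BJ)/def2-SVP and the LUMO of partner B at 0.6 eV at B3LYP-D3(BJ)/def2-SVP. The gap from the HOMO of partner A to the LUMO of partner B at B3LYP-D3(BJ)/def2-SVP, 6.7 eV, is larger than the gap from the HOMO of partner B to the LUMO of partner A at B3LYP-D3(BJ)/def2-SVP, 5.9 eV.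

What does it cost to bring each partner into its geometry at the saddle point? On that cost, the electronic distortion energy of partner A at B3LYP-D3(BJ)/def2-SVP in the gas phase, 14.5 kcal/mol, is larger than that of partner B, 9.5 kcal/mol. The 14.5 kcal/mol of electronic energy to distort partner A, the 9.5 kcal/mol of electronic energy to distort partner B and the electronic interaction energy of -16.2 kcal/mol between them add up to the barrier of 7.8 kcal/mol in electronic energy above the separated molecules at B3LYP-D3(BJ)/def2-SVP in the gas phase.

Two numbers remain for the free-energy profile. For the whole step the calculation has a reaction energy of -22.7 kcal/mol between the minima at the two ends of the path, in free energy (low modes after Grimme, 1 M) at PBE0-D3(BJ)/def2-TZVP//B3LYP-D3(BJ)/def2-SVP in the gas phase. The climb itself comes out as a barrier of 17.4 kcal/mol above the complex of the two partners, in free energy (low modes after Grimme, 1 M) at PBE0-D3(BJ)/def2-TZVP//B3LYP-D3(BJ)/def2-SVP in the gas phase. The blind forecast of 28.0 kcal/mol for the barrier in free energy (low modes after Grimme, 1 M) above the complex of the two partners at PBE0-D3(BJ)/def2-TZVP//B3LYP-D3(BJ)/def2-SVP in the gas phase proved 10.6 kcal/mol too high.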